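How high is the barrier of this step, and which of the quoted numbers deserves that name?

Start from the structures as drawn: `C[C@H:2]1[O:4][C:3](=O)[CH2:6][CH:9]=[C:1]1c1cccc([N+](=O)[O-])c1>>C/[CH:2]=[C:1](/c1cccc([N+](=O)[O-])c1)[CH:9]=[CH2:6].O=[C:3]=[O:4]`. C1 carries the nitrophenyl group and C2 carries a methyl group. O4 links C2 to the carbonyl carbon C3, and C6 is a methylene group between C3 and C9. The ring has six atoms. Comparing the two sides, C6-C3 breaks and C2-O4 breaks. C6-C9 rises to a double bond, C1-C2 rises to a double bond, O4-C3 rises to a double bond, and C9-C1 drops to a single bond.

As drawn, from left to right, this step is a retro-hetero-Diels-Alder loss of carbon dioxide from a 3,6-dihydro-2-pyranone to a diene.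

Before any calculation, what would one expect from this? The forecaster reasoned that both breaking bonds would have to stretch before the gain from carbon dioxide and the new conjugation could be felt. The forecaster expected the nitrophenyl group on C1 to help somewhat because the new pi system at C1 and C2 would spread into that ring. The methyl group on C2 should add weak stabilization to the forming double bond. The forecaster concluded that the barrier would lie a little below that of an unsubstituted ring. The forecaster reasoned that the two lost sigma bonds would be offset by a new carbon-carbon pi bond, a second carbon-oxygen pi bond, the opening of the ring and the conjugation of the diene with the nitrophenyl ring. It expected the electronic energy of the reaction to go downhill.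

Now we need a convention for the count: barriers are counted from the reactant at its lowest located minimum; unless something else is named they are given in electronic energy, in the gas phase, at ωB97M-V/def2-TZVP//B3LYP-D3(BJ)/def2-SVP. The calculation gives a barrier in electronic energy above the reactant at its lowest located minimum at ωB97M-V/def2-TZVP//B3LYP-D3(BJ)/def2-SVP in the gas phase that comes to 50.3 kcal/mol. On the height of the climb, the blind forecast of 39.0 kcal/mol for the barrier in electronic energy above the reactant at its lowest located minimum at ωB97M-V/def2-TZVP//B3LYP-D3(BJ)/def2-SVP in the gas phase came out 11.3 kcal/mol too low.

That is one number of several, so let us walk through the kinds of energy. Zero-point motion brings us to a barrier in electronic energy with zero-point energy above the reactant at its lowest located minimum at ωB97M-V/def2-TZVP//B3LYP-D3(BJ)/def2-SVP in the gas phase that comes to 47.6 kcal/mol. Enthalpy offers a barrier in enthalpy above the reactant at its lowest located minimum at ωB97M-V/def2-TZVP//B3LYP-D3(BJ)/def2-SVP in the gas phase that comes to 47.9 kcal/mol.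

The free energy of activation is the gap in free energy between the reactant and the saddle point, the quantity that sets the rate of the step.

In its harmonic form, this quantity appears as a barrier in free energy (harmonic, 1 atm) above the reactant at its lowest located minimum at ωB97M-V/def2-TZVP//B3LYP-D3(BJ)/def2-SVP in the gas phase that comes to 47.5 kcal/mol. The treatment of the low modes leads to a barrier in free energy (low modes after Grimme, 1 atm) above the reactant at its lowest located minimum at ωB97M-V/def2-TZVP//B3LYP-D3(BJ)/def2-SVP in the gas phase that comes to 47.4 kcal/mol. The standard state then leaves us with a barrier in free energy (low modes after Grimme, 1 M) above the reactant at its lowest located minimum at ωB97M-V/def2-TZVP//B3LYP-D3(BJ)/def2-SVP in the gas phase that comes to 47.4 kcal/mol.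

Return now to the electronic energy and ask where the count starts. There is one reactant here, so the question is only which minimum serves as zero. The other zero on offer yields a barrier in electronic energy above the minimum at the reactant end of the path at ωB97M-V/def2-TZVP//B3LYP-D3(BJ)/def2-SVP in the gas phase that comes to 50.3 kcal/mol.

Finally, where does the step lead? The path closes with a reaction energy in electronic energy between the minima at the two ends of the path at ωB97M-V/def2-TZVP//B3LYP-D3(BJ)/def2-SVP in the gas phase that comes to 2.8 kcal/mol. The geometry method has a reaction energy in electronic energy between the minima at the two ends of the path at B3LYP-D3(BJ)/def2-SVP in the gas phase that comes to 2.0 kcal/mol. The end of the story is a reaction energy in electronic energy between the separate, relaxed molecules of the two sides at ωB97M-V/def2-TZVP//B3LYP-D3(BJ)/def2-SVP in the gas phase that comes to 4.3 kcal/mol. The blind forecast of -6.0 kcal/mol for the reaction energy in electronic energy between the separate, relaxed molecules of the two sides at ωB97M-V/def2-TZVP//B3LYP-D3(BJ)/def2-SVP in the gas phase came out 10.3 kcal/mol too low.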